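What sits on the reacting atoms? Look at `Fc1ccc([C@H:3]2[CH:8]=[CH:5][S:7]2)cc1>>Fc1ccc(/[CH:3]=[CH:8]/[CH:5]=[S:7])cc1`: C3 carries a para-fluorophenyl group and one hydrogen, while C5 and C8 carry one hydrogen each. The step drawn here, read from left to right, is a four-electron ring opening of a 2H-thiete. What is the molecule on the left? It is `Fc1ccc([C@H:3]2[CH:8]=[CH:5][S:7]2)cc1`, a four-membered ring made of three carbons and one sulfur, with one carbon-carbon double bond in it. The aryl group stands on the ring's one saturated carbon, and that carbon, C3, is a stereocentre, drawn with one definite configuration. What is the molecule on the right? It is `Fc1ccc(/[CH:3]=[CH:8]/[CH:5]=[S:7])cc1`, an open chain that ends in a thioaldehyde and has the aryl group at its other end. Which bond is gone? S7-C3 breaks, and with it the ring opens. Which bonds are new? No pair of atoms that was apart on the left is joined on the right; the new bonds are second bonds between neighbours. C8-C3 rises to a double bond, and S7-C5 rises to a double bond. C5-C8 drops to a single bond. What becomes of the stereocentre at C3? On the right C3 is an alkene carbon, and the C3-C8 double bond is drawn trans, with the aryl group and the thioaldehyde carbon C5 on opposite sides. A single level serves throughout, B3LYP-D3(BJ)/def2-SVP in the gas phase, for geometries and harmonic frequencies too; a reaction energy here is the product side's energy less the reactant side's, taken between the reactant and the product, each at its lowest located minimum; in this class one molecule becomes another; 298.15 K, every species an ideal gas at 1 atm. The correction of this step is -0.4 kcal/mol: its reaction energy is -14.7 kcal/mol in electronic energy and -15.1 kcal/mol in free energy. -0.8 kcal/mol is the entropy term by itself: with the count of molecules unchanged, translation carries over and rotation nearly so; the rest of the correction, +0.4 kcal/mol, is zero-point energy and thermal enthalpy. Leaving the class aside and counting all 14,077 computed steps in which one molecule becomes another, none larger than 26 non-hydrogen atoms, around a median of 0.0 kcal/mol, four in five of the corrections lie from -1.7 kcal/mol to +2.8 kcal/mol; without a class to go by, the estimate is the electronic reaction energy itself, give or take 2.8 kcal/mol. The 52 steps counted for this class have their median correction at -0.9 kcal/mol, and four in five of the corrections lie between -1.5 kcal/mol and -0.2 kcal/mol; the step told here stands inside that range. The reaction energy in free energy of a further step of this class is estimated by its electronic reaction energy less 0.9 kcal/mol, the margin being 0.7 kcal/mol, that range's farthest reach from its median; it is the correction's spread that the margin measures: how accurate the reaction energy is at this level is another matter. Worked on this step, the rule by the count of molecules keeps -14.7 kcal/mol; computed: -15.1 kcal/mol; 0.4 kcal/mol apart, inside the count's margin of 2.8 kcal/mol. With the class known, -14.7 kcal/mol less 0.9 kcal/mol comes to -15.6 kcal/mol, which leaves 0.5 kcal/mol to the computed -15.1 kcal/mol, inside the class's margin of 0.7 kcal/mol; here the coarser rule comes nearer. B3LYP-D3(BJ)/def2-SVP puts this step's electronic reaction energy too low: on the same geometries ωB97M-V/def2-TZVP gives -7.1 kcal/mol.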